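`COC[C:1]1=[CH:2][S:6][C:5](C)(C)[CH:8]=[CH:9]1`

Two methyl groups sit on C5 and a methoxymethyl group sits on C1 in `COC[C:1]1=[CH:2][S:6][C:5](C)(C)[CH:8]=[CH:9]1>>COC/[C:1]([CH:2]=[S:6])=[CH:9]/[CH:8]=[C:5](C)C`.

As drawn, from left to right, this step is a six-electron ring opening of a 2H-thiopyran, in which the bond from sulfur to the saturated ring carbon breaks, to an open-chain thiocarbonyl compound with a cis middle double bond.

What is the molecule on the left? It is a six-membered ring of C1, C2, S6, C5, C8 and C9, with sulfur as its one atom other than carbon. C1-C2 and C8-C9 are the two double bonds of the ring. S6 is bonded to C2 and C5, and C2, C8 and C9 each carry one hydrogen.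

What is the molecule on the right? It is an open chain that runs S6, C2, C1, C9, C8, C5. Sulfur stands at one end, and C5 with its methyl groups stands at the other. The methoxymethyl group is a branch at C1, the third atom of the chain.

Which bonds differ between the two sides? S6-C5 breaks, and no pair of atoms gains a bond that it lacked in the ring. S6-C2 rises to a double bond. C5-C8 rises to a double bond. C9-C1 rises to a double bond. C8-C9 drops to a single bond. C1-C2 drops to a single bond.

Reaction energies are differences between the reactant and the product, each at its lowest located minimum; both levels are run on one set of geometries, from B3LYP-D3(BJ)/def2-SVP; the comparison is of electronic energies in the gas phase.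

This step's reaction energy is 15.7 kcal/mol at M06-2X/def2-TZVP and 17.8 kcal/mol at ωB97M-V/def2-TZVP, a shift of +2.1 kcal/mol.

For this class (290 counted steps), the median shift is +1.4 kcal/mol and eight of ten fall between +0.8 kcal/mol and +1.7 kcal/mol; this step, one of those counted, lies over that span.

With a further step of this class in hand, the class's rule gives that step's reaction energy at ωB97M-V/def2-TZVP as the one at M06-2X/def2-TZVP plus 1.4 kcal/mol; 0.6 kcal/mol is the margin (how far that span reaches from its median); the margin tells how well the one level can stand in for the other in this class, not how accurate either is.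

On this step: 15.7 kcal/mol plus 1.4 kcal/mol gives 17.1 kcal/mol; the calculation at ωB97M-V/def2-TZVP has 17.8 kcal/mol, 0.7 kcal/mol away, outside the margin.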